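What could a forecaster see here, and what could it not? Only the drawn structures and the bonds that change lay before it, and no number of any calculation.

The reaction as drawn is `C=[C:6](N)[CH:4](C)[CH3:3].[H]/[N:5]=[N:1]\N>>C[CH:4]=[CH2:3].C=[C:6](N)[N:1](N)[NH2:5]`. Partner A is `C=[C:6](N)[CH:4](C)[CH3:3]`, which bears C3, C4, C6 and H3, and partner B is `[H]/[N:5]=[N:1]\N`, which bears N1 and N5. C3 is a methyl carbon attached to C4, and C4 also carries a second methyl group. C6 carries an amino group and a methylene end, while N1 carries an amino group and N5 carries H3's future neighbour, a hydrogen of its own. Reading the two sides against each other, C3-H3 breaks and N5-H3 forms. In the same step C4-C6 breaks and N1-C6 forms. C4-C3 rises to a double bond and N1-N5 drops to a single bond. The reacting atoms form a ring of six atoms at the transition state.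

The forecaster reasoned that this was a pericyclic hydrogen shift coupled to carbon-carbon cleavage. It reasoned that the groups around C6 and the nitrogen-nitrogen double bond should make the step easier than a bare hydrocarbon case. The forecaster argued that a carbon-carbon single bond would still have to break, and that the hydrogen would have to come off an unactivated methyl. The forecaster guessed one figure for the barrier above the complex from these considerations. The forecaster expected the hydrogen to sit roughly midway at the saddle. It reasoned that the heavier carbon-carbon bond would break more slowly, and that this bond would be elongated and clearly not gone at the saddle. It judged that bond breaking and bond making would balance, and it expected a central transition state.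

Is there a single saddle between the two ends, or does an intermediate lie on the way? The path runs in one stage, and the saddle point has a single imaginary frequency of 608i cm-1. What moves in that mode? Of the stretching of the four forming and breaking bonds in the imaginary mode, C4-C6 makes up 48%. Of the stretching of the four forming and breaking bonds in the imaginary mode, N1-C6 makes up 30%.

Before any height can be judged, its terms must be fixed: energies are given in electronic energy at B3LYP-D3(BJ)/def2-SVP in the gas phase, unless something else is named, and a barrier is counted from the complex of the two partners. Across the path the calculation places a 20.8 kcal/mol reaction energy in electronic energy between the minima at the two ends of the path at B3LYP-D3(BJ)/def2-SVP in the gas phase. And the climb itself? One treatment gives a barrier in electronic energy above the complex of the two partners at M06-2X/def2-TZVP//B3LYP-D3(BJ)/def2-SVP in the gas phase that comes to 95.5 kcal/mol. A further one yields a barrier in electronic energy above the complex of the two partners at ωB97M-V/def2-TZVP//B3LYP-D3(BJ)/def2-SVP in the gas phase that comes to 99.2 kcal/mol. The reference figure is a barrier in electronic energy above the complex of the two partners at B3LYP-D3(BJ)/def2-SVP in the gas phase that comes to 88.3 kcal/mol. The blind forecast of 34.0 kcal/mol for the barrier in electronic energy above the complex of the two partners at B3LYP-D3(BJ)/def2-SVP in the gas phase came out 54.3 kcal/mol too low.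

What is spent on deforming the partners? The electronic distortion energy of partner A at B3LYP-D3(BJ)/def2-SVP in the gas phase, 125.5 kcal/mol, is larger than that of partner B, 23.1 kcal/mol. Against that stands an electronic interaction energy of -69.9 kcal/mol between the two distorted partners at the transition state at B3LYP-D3(BJ)/def2-SVP in the gas phase.

Now the lengths, each taken from its own end of the path. The path takes the breaking methyl bond from a C3-H3 distance of 1.10 Å at the reactant end of the path to a C3-H3 distance of 1.86 Å at the transition state. The forecast of 1.35 Å for C3-H3 came out 0.51 Å too short. The new bond at the same hydrogen shows an N5-H3 distance of 1.04 Å, beside an N5-H3 distance of 1.02 Å at the product end of the path. The carbon skeleton comes next, going from a C4-C6 distance of 1.52 Å at the reactant end of the path to a C4-C6 distance of 1.91 Å at the transition state. The forecast of 2.15 Å for C4-C6 came out 0.24 Å too long. The new carbon-nitrogen link has an N1-C6 distance of 2.02 Å, beside an N1-C6 distance of 1.40 Å at the product end of the path.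

Lengths alone leave open how far each bond has come in electronic terms. By bond order is meant the Wiberg bond order in the IAO basis, by charge the IAO charge. Does charge pass between the partners? Partner A has given up 0.07 e of charge at the transition state, and partner B has taken up 0.07 e of charge at the transition state. And the hydrogen in transit? It carries a charge of 0.13 e on H3 at the reactant end of the path and a charge of 0.25 e on H3 at the transition state.

Which bond orders stand at the saddle? The pair around the hydrogen shows a C3-H3 bond order of 0.10 and an N5-H3 bond order of 0.80. The pair around C6 shows a C4-C6 bond order of 0.55 and an N1-C6 bond order of 0.44. Expressed as progress, C3-H3 stands at 91% of its change in bond order, and N5-H3 stands at 88% of its change in bond order. For the pair around C6, C4-C6 stands at 45% of its change in bond order, and N1-C6 stands at 40% of its change in bond order. C3-H3 is further along than C4-C6 at the transition state. On average the four forming and breaking bonds stand at 66% of their change in bond order at the transition state. What look does the saddle have? The blind forecast that the transition state would be central does not hold: this is a late transition state.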